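In the dipole `Cl[C:7]#[N+:2][O-:5]` the carbon C7 carries a chlorine and is joined to N2, which bears the formal positive charge, while O5 bears the negative one. In the alkene partner `O=C1CCC[CH:9]=[C:4]1Cl` the ring atom C9 carries a hydrogen and a methylene neighbour. C4 carries a chlorine and sits next to the carbonyl carbon of the six-membered ring. To reach `O=C1CCC[C@H:9]2[C:7](Cl)=[N:2][O:5][C@@:4]12Cl`, C7-C9 forms and O5-C4 forms. The triple bond C7-N2 drops to a double bond, and the double bond C9-C4 drops to a single bond. At the transition state the reacting atoms form a ring of five atoms.

The forecaster reasoned that the chlorine on the dipole and the conjugated carbonyl on the alkene should narrow the frontier-orbital gap and ease the approach. It reasoned that C4 would become a carbon with four substituents other than hydrogen, and that a five-membered ring fused onto a six-membered ring should make the barrier greater than for a simple terminal alkene. The forecaster expected a strongly negative reaction energy, since two pi bonds would be traded for two sigma bonds. It thought that the lost conjugation between alkene and carbonyl, the fused skeleton and the geminal chlorine and oxygen at C4 should temper that release.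

A convention comes before any energy: unless something else is named, an energy here is an electronic energy at ωB97M-V/def2-TZVP on geometries from B3LYP-D3(BJ)/def2-SVP in the gas phase, and a barrier is counted from the separated molecules. For the saddle point the calculation finds an 8.7 kcal/mol barrier in electronic energy above the separated molecules at ωB97M-V/def2-TZVP//B3LYP-D3(BJ)/def2-SVP in the gas phase. On the height of the climb: the blind forecast of 14.0 kcal/mol for the barrier in electronic energy above the separated molecules at ωB97M-V/def2-TZVP//B3LYP-D3(BJ)/def2-SVP in the gas phase was 5.3 kcal/mol too high. The product side lies at a reaction energy in electronic energy between the separate, relaxed molecules of the two sides at ωB97M-V/def2-TZVP//B3LYP-D3(BJ)/def2-SVP in the gas phase that comes to -56.7 kcal/mol. The blind forecast of -40.0 kcal/mol for the reaction energy in electronic energy between the separate, relaxed molecules of the two sides at ωB97M-V/def2-TZVP//B3LYP-D3(BJ)/def2-SVP in the gas phase was 16.7 kcal/mol too high.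

The same saddle point carries other numbers once the kind of energy changes. As for vibrations at rest, going from electronic energy to electronic energy with zero-point energy at B3LYP-D3(BJ)/def2-SVP in the gas phase moves the barrier, counted from the separated molecules, by 0.8 kcal/mol, which counts as about the same. With thermal terms added, going from electronic energy to enthalpy at B3LYP-D3(BJ)/def2-SVP in the gas phase moves the barrier, counted from the separated molecules, by 0.1 kcal/mol, which counts as about the same. Next, going from electronic energy to free energy (harmonic, 1 atm) at B3LYP-D3(BJ)/def2-SVP in the gas phase raises the barrier, counted from the separated molecules, by 14.5 kcal/mol. In the treatment of low modes after Grimme, the entropy of each vibration lies between that of a harmonic oscillator and that of a free rotor, closer to the rotor the softer the vibration, while zero-point energy and enthalpy stay harmonic. With that treatment, going from electronic energy to free energy (low modes after Grimme, 1 atm) at B3LYP-D3(BJ)/def2-SVP in the gas phase raises the barrier, counted from the separated molecules, by 13.7 kcal/mol. With the standard state changed as well, the result is a 20.5 kcal/mol barrier in free energy (low modes after Grimme, 1 M) above the separated molecules at ωB97M-V/def2-TZVP//B3LYP-D3(BJ)/def2-SVP in the gas phase.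

The remaining choice is the starting point of the count. The two partners form a complex, and from it the saddle point stands as a 15.9 kcal/mol barrier in electronic energy above the complex of the two partners at ωB97M-V/def2-TZVP//B3LYP-D3(BJ)/def2-SVP in the gas phase.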